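Two carbons carry the substituents in the alkyne `C[C:6]#[C:8]c1ccc(Br)cc1`: C6 bears a methyl group and C8 bears a para-bromophenyl ring, and the triple bond joins them. The partner `[CH2:2]=[N+:3]=[N-:7]` is a three-atom chain with a methylene end, C2, bonded to N3, which is bonded in turn to the terminal nitrogen N7; N3 carries the formal positive charge and N7 the formal negative charge. The two ends of that chain, C2 and N7, are the atoms that can reach the alkyne, and each alkyne carbon can take either end. Two pairings result.

Path 1 runs as `[CH2:2]=[N+:3]=[N-:7].C[C:6]#[C:8]c1ccc(Br)cc1>>C[C:6]1=[C:8](c2ccc(Br)cc2)[N:7]=[N:3][CH2:2]1`: C2-C6 forms and N7-C8 forms, and the product `C[C:6]1=[C:8](c2ccc(Br)cc2)[N:7]=[N:3][CH2:2]1` has the methylene carbon bonded to the methyl-bearing carbon and N7 bonded to the aryl-bearing carbon. Path 2 runs as `[CH2:2]=[N+:3]=[N-:7].C[C:6]#[C:8]c1ccc(Br)cc1>>C[C:6]1=[C:8](c2ccc(Br)cc2)[CH2:2][N:3]=[N:7]1`: C2-C8 forms and N7-C6 forms, and the product `C[C:6]1=[C:8](c2ccc(Br)cc2)[CH2:2][N:3]=[N:7]1` has the methylene carbon bonded to the aryl-bearing carbon and N7 bonded to the methyl-bearing carbon. Each product holds a ring of five atoms. On both paths C2-N3 drops to a single bond, and the triple bond between C6 and C8 ends up as a double bond.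

From the structures one would expect electronics to set the pairing. The forecaster reasoned that the carbon end of the chain should be the stronger nucleophile and that N7 should be the more electrophilic end. The forecaster thought that the aryl ring would polarize the triple bond and give C6 the larger acceptor coefficient. A bond from C2 to C6 would leave developing charge on C8, and the ring could delocalize it there. Path 2 was thought to place that charge on a carbon supported only by a methyl group. The methyl group should also make C6 a poor partner for N7. The forecaster expected that path 1 would have the lower barrier.

What follows is electronic energy at ωB97M-V/def2-TZVP on geometries from B3LYP-D3(BJ)/def2-SVP in the gas phase, with each barrier counted from the complex of the two partners, wherever nothing else is named. The blind forecast that path 1 would have the lower barrier does not hold: the barrier in electronic energy above the complex of the two partners at ωB97M-V/def2-TZVP//B3LYP-D3(BJ)/def2-SVP in the gas phase on path 1, 22.8 kcal/mol, and that on path 2, 22.5 kcal/mol, are about the same.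

What do the two saddle points look like? On both paths the reacting atoms form a ring of five atoms at the transition state. By bond order is meant the Wiberg bond order in the IAO basis, by charge the IAO charge, at B3LYP-D3(BJ)/def2-SVP. Path 1 reaches its saddle point with C2-C6 at 2.17 Å and N7-C8 at 2.48 Å at the transition state of path 1. Path 2 shows C2-C8 at 2.25 Å and N7-C6 at 2.30 Å at the transition state of path 2. The transition state is early in both paths.

Set side by side, the barrier in electronic energy above the complex of the two partners at ωB97M-V/def2-TZVP//B3LYP-D3(BJ)/def2-SVP in the gas phase of path 2 and that of path 1 lie 0.3 kcal/mol apart, which counts as about the same. Path 2 and path 1 lie too close to name a winner.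

How is charge spread over the reacting atoms? On the methylene carbon, the charge on C2 at the transition state of path 1, -0.29 e, and that at the transition state of path 2, -0.28 e, are about the same. Over the remaining atoms, path 1 has N7 with a charge of -0.08 e at the transition state of path 1, C8 with a charge of -0.10 e and C6 with a charge of -0.05 e. Path 2 has N7 with a charge of -0.10 e at the transition state of path 2, C8 with a charge of -0.09 e and C6 with a charge of -0.05 e.

Now the products: the reaction energy in electronic energy between the minima at the two ends of the path at ωB97M-V/def2-TZVP//B3LYP-D3(BJ)/def2-SVP in the gas phase on path 1, -51.4 kcal/mol, and that on path 2, -51.8 kcal/mol, are about the same.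

How high are the two barriers at the level of the geometries alone? Path 1 has a barrier of 20.6 kcal/mol in electronic energy above the complex of the two partners at B3LYP-D3(BJ)/def2-SVP in the gas phase on path 1. Path 2 has a barrier of 21.1 kcal/mol in electronic energy above the complex of the two partners at B3LYP-D3(BJ)/def2-SVP in the gas phase on path 2.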